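I start at the reactant end of the path, with `C[Se@@:5](=[O:7])[C:9](C)(C)[CH2:1]C#N`. What do I have? Se5 carries a methyl group, O7 through a double bond, and C9. C9 is a quaternary carbon: it carries two methyl groups, Se5 and C1. C1 is a methylene carbon with H1 and a cyano group on it. Walking along the chain of bonds from O7, I pass Se5, C9 and C1 and reach H1. Good. That chain is what I keep in mind.

The whole step as drawn is `C[Se@@:5](=[O:7])[C:9](C)(C)[CH2:1]C#N>>C[Se:5][OH:7].C[C:9](C)=[CH:1]C#N`. The step drawn here, read from left to right, is a selenoxide syn elimination. On the right I find two molecules. In `C[Se:5][OH:7]`, Se5 holds O7 by a single bond, and the former H1 now stands on O7. In `C[C:9](C)=[CH:1]C#N`, C9 and C1 are joined by a double bond, and the cyano group stays on C1.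

Now I count the changes. H1-O7 forms. H1-C1 breaks. C9-Se5 breaks. That makes one bond formed and two bonds broken. C1-C9 rises to a double bond. I commit to that count.

The drawing gives me the bonds. The path I have to walk myself, and for that I need energies. Here the level is B3LYP-D3(BJ)/def2-SVP in the gas phase, energies are told in electronic energy and a barrier is measured from the minimum at the reactant end of the path, save where something else is named. The bond orders are of Wiberg's kind, in the IAO basis.

I watch the three bonds H1-O7, H1-C1 and C9-Se5. At 25% of the stretch of the path in which the bonds change, the electronic energy at B3LYP-D3(BJ)/def2-SVP in the gas phase is 9.9 kcal/mol above the minimum at the reactant end of the path, with H1-O7 at 1.47 Å (bond order 0.23), H1-C1 at 1.18 Å (0.66), C9-Se5 at 2.33 Å (0.62).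

Where on the stretch does the transition state lie? The transition state comes at 32% of the stretch of the path in which the bonds change.

How far have the bonds come there, taken by their orders? Early or late is judged here by the bond orders: on average the three forming and breaking bonds have come 42% of their way at the transition state (early under 40%, late over 60%), which makes it central; the place on the way, in per cent of the stretch, is a second measure.

How high is the saddle point? The computed climb comes to a barrier of 11.9 kcal/mol at B3LYP-D3(BJ)/def2-SVP in the gas phase, in electronic energy, above the minimum at the reactant end of the path. Beside it stands a barrier of 18.2 kcal/mol at ωB97M-V/def2-TZVP//B3LYP-D3(BJ)/def2-SVP in the gas phase, in electronic energy, above the minimum at the reactant end of the path.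

Now the hydrogen. H1 moves from C1 to O7, and that takes two bonds. Do H1-C1 and H1-O7 change together, or one after the other? Along the path H1-C1 and H1-O7 change together.

And C9-Se5, set against H1-O7 at the transition state? At the transition state, H1-O7 is further along than C9-Se5.

I walk on along the path and turn back to C9-Se5 and H1-C1. At 100% of the stretch of the path in which the bonds change, the electronic energy at B3LYP-D3(BJ)/def2-SVP in the gas phase is 6.3 kcal/mol below the minimum at the reactant end of the path, with H1-O7 at 0.98 Å (bond order 0.83), H1-C1 at 2.06 Å (0.04), C9-Se5 at 2.91 Å (0.08).

The point at 100% of that stretch is not the path's end: its energy stands 4.9 kcal/mol above the minimum at the product end of the path. The calculation gives a reaction energy of -11.2 kcal/mol at B3LYP-D3(BJ)/def2-SVP in the gas phase, in electronic energy, between the minima at the two ends of the path.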